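Which bonds have to be made, and which broken, in `[F:6][C:7][F:1].N#CC[C:2]#[C:9]C(F)(F)F>>N#CC[C:2]1=[C:9](C(F)(F)F)[C@@:7]1([F:6])[F:1]`? The step drawn here, read from left to right, is an addition of a singlet carbene to an alkyne (a cyclopropene forms). Two bonds have to form, C7-C2 and C7-C9, and no bond breaks. Now take the molecules one at a time. What is the partner on the left? It is difluorocarbene, three atoms in all: C7 stands in the middle, with F6 and F1 as its two substituents, and the drawing puts no formal charge on any atom. C7 has just two bonds as drawn. And the partner on the right? It is an open chain with a carbon-carbon triple bond between C2 and C9. What sits at those two atoms? You find a different group at each end: C2 carries a methylene group, which in turn carries the cyano group, and C9 carries the trifluoromethyl group. What happens to the triple bond? C2-C9 drops to a double bond. And what is new in the product? You now have a three-membered ring of C2, C9 and C7 with that double bond inside it. C7 bears F6, F1 and both ring carbons, C2 bears the methylene group, and C9 bears the trifluoromethyl group. B3LYP-D3(BJ)/def2-SVP for energies, geometries and harmonic frequencies alike, ideal gases at 298.15 K and 1 atm each; in this class two molecules meet at the saddle point, and barriers count from the separated molecules. Zero-point energy, thermal enthalpy and entropy all change on the way up; the first two changes, and minus the temperature times the third, make the electronic barrier a free energy of activation. This step's barrier goes from 4.1 kcal/mol in electronic energy to 17.4 kcal/mol in free energy: by +13.3 kcal/mol. By itself the entropy term is +12.8 kcal/mol: two molecules that moved freely are one unit at the saddle point, and that motion is now vibration. In the 94 steps counted for this class the median correction is +11.8 kcal/mol, four in five from +10.5 kcal/mol to +12.6 kcal/mol; this step's correction lies over that range. Adding 11.8 kcal/mol to the electronic barrier of each of these steps gave the one in free energy to within 1.3 kcal/mol in at least four cases in five: the margin to keep. On this step the rule predicts 15.9 kcal/mol, the calculation finds 17.4 kcal/mol, 1.5 kcal/mol away, outside the margin. This step's electronic barrier is better taken from ωB97M-V/def2-TZVP, which on the same geometries gives 11.8 kcal/mol.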